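The 2-chlorophenyl member is drawn as `Clc1ccccc1[C:6]1=[CH:9][CH2:8]O[CH2:1]1>>Clc1ccccc1-[c:6]1[cH:9][cH:8]o[cH:1]1.[H][H]`, and the acetoxy member as `CC(=O)O[C:6]1=[CH:9][CH2:8]O[CH2:1]1>>CC(=O)O[c:6]1[cH:9][cH:8]o[cH:1]1.[H][H]`. The two reactions shown share their class: either one, taken from left to right as drawn, is a loss of dihydrogen from a five-membered ring (a 1,4-elimination across the ring).

Both members share the same ring atoms. On the left-hand side stands one molecule, a five-membered ring of four carbons and one oxygen: the oxygen lies between C1 and C8, each of these carbons carries two hydrogens, and C6 and C9 are joined by a double bond. The right-hand side holds two molecules, dihydrogen and a five-membered ring in which C1 and C8 each carry one hydrogen. The bonds H8-C8 and C1-H1 break, and the new bond H8-H1 forms. With the right-hand ring written in alternating bonds, C8-C9 rises to a double bond, C6-C1 rises to a double bond, and C9-C6 drops to a single bond. The one group changed is the substituent on C6. In the 2-chlorophenyl member, a benzene ring is attached to C6 through a carbon-carbon bond, with chlorine on the ring carbon next to the point of attachment. In the acetoxy member, the acetoxy group is attached to C6 through an oxygen. On each side the group stands on C6, an atom of C6-C1 and C9-C6, next to C1, and C9 lies between C6 and C8.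

Right-hand side less left-hand side, taken between the separate, relaxed molecules of the two sides: that is either member's reaction energy; the reaction energies compared are electronic ones, for the gas phase; lower means more negative or less positive, and a lower member is named only where the two differ by more than 1.0 kcal/mol; the same structures, those optimised at B3LYP-D3(BJ)/def2-SVP, are used at both levels. The reaction energies at M06-2X/def2-TZVP are 13.1 kcal/mol (the 2-chlorophenyl member) and 15.5 kcal/mol (the acetoxy member); the two differ by 2.4 kcal/mol, with the 2-chlorophenyl member the lower. The 2-chlorophenyl member has a reaction energy of 13.8 kcal/mol at ωB97M-V/def2-TZVP, the acetoxy member one of 16.3 kcal/mol; the difference comes to 2.5 kcal/mol, and the lower value belongs to the 2-chlorophenyl member. The difference, the acetoxy member's reaction energy less the 2-chlorophenyl member's, is what a formal exchange would cost or give: the acetoxy member's reaction forwards together with the 2-chlorophenyl member's backwards. On going from M06-2X/def2-TZVP to ωB97M-V/def2-TZVP the reaction energy of the 2-chlorophenyl member shifts by +0.7 kcal/mol, the one of the acetoxy member by +0.8 kcal/mol: the difference goes from +2.4 kcal/mol to +2.5 kcal/mol, a change of 0.1 kcal/mol. The count for this class covers 213 pairs built from 178 reactions: a pair's difference changes by a median of 0.1 kcal/mol, against 1.3 kcal/mol for a reaction energy alone, both as sizes; in eight pairs out of ten the change is 0.2 kcal/mol or less; a lower member is named at M06-2X/def2-TZVP in 90 pairs; at ωB97M-V/def2-TZVP that member stays lower in 87, gives way in none, and the call is too close in 3; this pair is part of that count. If the pair is a new one of this class, estimate the difference at ωB97M-V/def2-TZVP by the one at M06-2X/def2-TZVP; eight times out of ten the two lie within 0.2 kcal/mol; the lower member stays the lower in 87 of 90 pairs that can be ranked; one reaction energy alone shifts by 1.3 kcal/mol in the median, at least double the 0.1 kcal/mol of a difference; the counts compare one setting with the other and give no verdict on either level. For this pair the rule is off by 0.1 kcal/mol, a miss within the 0.2 kcal/mol that covers eight pairs in ten; and the 2-chlorophenyl member keeps the lower reaction energy from M06-2X/def2-TZVP to ωB97M-V/def2-TZVP.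

How often such an estimate holds was counted on some computed cases of the class; for further cases it may hold less often.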